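Which bonds, by their atom labels, have to be made and broken here: `Br[C:3](=[CH2:1])[CH:2]=[O:9].CO[C:7](OC)=[CH2:5]>>CO[C:7]1(OC)[CH2:1][C:3](Br)=[CH:2][O:9][CH2:5]1`? The step drawn here, read from left to right, is a hetero-Diels-Alder reaction of a heterodiene with an alkene. You make two bonds, C1-C7 and O9-C5. And what do you break? No pair of atoms comes apart, but you do have to redraw four bonds: C1-C3 drops to a single bond, C2-O9 drops to a single bond, C7-C5 drops to a single bond, and C3-C2 rises to a double bond. What are the molecules on the left? The heterodiene is a three-carbon aldehyde: C2 is the aldehyde carbon, with one hydrogen and a double bond to O9, and its neighbour C3 carries the bromine and a double bond to the methylene end C1. The alkene has two carbons: C5 is a methylene end, and C7 carries two methoxy groups. And on the right? You have one molecule, a six-membered ring of five carbons and one oxygen, with O9 bonded to C2 and C5. In that ring, C7 has C1 and C5 as its carbon neighbours, along with its two methoxy groups.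

Only the level of the energy changes: the geometries are those of B3LYP-D3(BJ)/def2-SVP; a reaction energy is the difference between the separate, relaxed molecules of the two sides; the comparison is of electronic energies in the gas phase. From B3LYP-D3(BJ)/def2-SVP to B3LYP-D3(BJ)/def2-TZVP this step's reaction energy goes from -29.6 kcal/mol to -22.4 kcal/mol; the shift is +7.2 kcal/mol. In this class, with 174 steps counted, the same change of level shifts the reaction energy by +7.1 kcal/mol in the median, by +6.6 kcal/mol to +7.9 kcal/mol in eight of ten; this step is among those counted and lies inside that span. For a further step in this class, add 7.1 kcal/mol to its reaction energy at B3LYP-D3(BJ)/def2-SVP to estimate the one at B3LYP-D3(BJ)/def2-TZVP; the margin is 0.8 kcal/mol, as far as that span reaches from the median; the margin is on the shift between the two levels alone, not on how accurate either level is. Applied to this step, the rule turns -29.6 kcal/mol into -22.5 kcal/mol (plus 7.1 kcal/mol); the calculation at B3LYP-D3(BJ)/def2-TZVP has -22.4 kcal/mol, a gap of 0.1 kcal/mol, inside the margin.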